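The forecaster could see the two drawn structures, `C/[CH:9]=[CH:6]/[CH2:1][S@@:7](C)=[O:4]` and `C=C[C@H](C)OSC`, the list of bonds that change, and the method to be used. It could not see any energy, distance or bond order from the calculation.

The drawings themselves say a good deal. In the starting material S7 carries a methyl group, the oxygen O4 and the methylene carbon C1. From C1 the chain runs to C6 and on to C9, and C9 bears a methyl group. On the way to the product C9-O4 forms and C1-S7 breaks. C6-C1 rises to a double bond, and C9-C6 and S7-O4 each drop to a single bond. The five atoms S7, C1, C6, C9 and O4 close a ring at the transition state, and the sulfur ends up attached to the carbon chain through oxygen alone.

The forecaster pictured a single pericyclic shift around that ring, with no intermediate. It reasoned that the bond from sulfur to carbon would be long and weak to begin with, so that C1-S7 should be clearly stretched at the saddle point. For the other end, the forecaster argued that the methyl group on C9 would support some positive character growing there as the double bond moves. The oxygen could then approach, it thought, without needing to be tightly bound, so C9-O4 was expected to stand well above its final length. The forecaster weighed a partly broken bond to sulfur against a partly made bond to oxygen, and it expected a transition state in the middle of the path. For the height of the climb, the forecaster reasoned that good overlap through a soft sulfur atom should keep the cost down, and that the methyl group on C9 would help as well.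

Now to the geometry of the saddle point. The calculation gives a C1-S7 distance of 1.89 Å at the reactant end of the path, and it gives C9-O4 at 2.08 Å and C1-S7 at 2.48 Å at the transition state. The new bond to oxygen ends at a C9-O4 distance of 1.44 Å at the product end of the path.

How far have the bonds gone at that point? A word on the measures used: the bond orders are of Wiberg's kind, in the IAO basis and the charges are IAO charges, at B3LYP-D3(BJ)/def2-SVP. The calculation gives a bond order of 0.34 for C9-O4 at the transition state and a bond order of 0.35 for C1-S7. Within the carbon chain it finds a bond order of 1.48 for C6-C1 and a bond order of 1.43 for C9-C6. On the scale from reactant to product, C9-O4 has covered 34% of the way to its product bond order, while C1-S7 has covered 56% of the way to its product bond order. As an average, the two forming and breaking bonds have made 45% of their change in bond order on average. The calculation also finds that the path runs in one stage.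

The charge on the methyl-bearing carbon was part of the forecaster's argument. The calculation puts -0.10 e on C9 at the reactant end of the path and 0.00 e on C9 at the transition state.

The energies need their convention: barriers are counted from the minimum at the reactant end of the path; unless something else is named they are given in electronic energy, in the gas phase, at ωB97M-V/def2-TZVP//B3LYP-D3(BJ)/def2-SVP. The calculation gives a barrier of 23.8 kcal/mol in electronic energy above the minimum at the reactant end of the path at ωB97M-V/def2-TZVP//B3LYP-D3(BJ)/def2-SVP in the gas phase. Across the whole step it gives a reaction energy of 0.1 kcal/mol in electronic energy between the minima at the two ends of the path at ωB97M-V/def2-TZVP//B3LYP-D3(BJ)/def2-SVP in the gas phase.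

That leaves the guesses, one at a time. On the new bond to oxygen, the blind forecast of 2.05 Å for C9-O4 at the transition state came out 0.03 Å too short, which counts as a hit. On the bond to sulfur, the forecast of 2.35 Å for C1-S7 came out 0.13 Å too short, which counts as a hit. On the place of the saddle point along the path, the blind forecast that the transition state would be central holds: this is a central transition state. On the height of the climb, the blind forecast of 22.0 kcal/mol for the barrier in electronic energy above the minimum at the reactant end of the path at ωB97M-V/def2-TZVP//B3LYP-D3(BJ)/def2-SVP in the gas phase came out 1.8 kcal/mol too low, which counts as a hit.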